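Look first at what is drawn: `C1CC(CC[S@H+:6][SiH2-:8])C1>>C1CC(CC[S:6][SiH3:8])C1`. On the left, S6 carries a formal plus charge and holds H6. Si8, bonded to S6, carries a formal minus charge and two further hydrogens. Sulfur has a third bond, to a methylene group. That group and a second methylene link it to a ring of four carbons. On the right both formal charges are gone, and silicon bears three hydrogens. Which bonds must change? Si8-H6 forms and S6-H6 breaks.

As drawn, from left to right, this step is a shift of a hydrogen from sulfur to silicon in the Lewis adduct of a silylene with a single thiol molecule, the second half of the insertion into the S-H bond, computed in the gas phase.

So you have one hydrogen to move and one saddle point to place. How high does that saddle point stand? Does its height stay the same number in every kind of energy? And from which point do you count it?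

Let us fix the terms: here the level is ωB97M-V/def2-TZVP//B3LYP-D3(BJ)/def2-SVP in the gas phase, energies are told in electronic energy and a barrier is measured from the reactant at its lowest located minimum, save where something else is named. For the bare electronic energy, the calculation gives a barrier of 19.2 kcal/mol above the reactant at its lowest located minimum, in electronic energy at ωB97M-V/def2-TZVP//B3LYP-D3(BJ)/def2-SVP in the gas phase.

Now go from kind to kind. What does zero-point energy do? You arrive at a barrier of 17.0 kcal/mol above the reactant at its lowest located minimum, in electronic energy with zero-point energy at ωB97M-V/def2-TZVP//B3LYP-D3(BJ)/def2-SVP in the gas phase. Take enthalpy and the saddle point stands at a barrier of 16.8 kcal/mol above the reactant at its lowest located minimum, in enthalpy at ωB97M-V/def2-TZVP//B3LYP-D3(BJ)/def2-SVP in the gas phase. Free energy comes next, with a barrier of 17.3 kcal/mol above the reactant at its lowest located minimum, in free energy (harmonic, 1 atm) at ωB97M-V/def2-TZVP//B3LYP-D3(BJ)/def2-SVP in the gas phase. And the low modes? Their treatment brings you to a barrier of 17.2 kcal/mol above the reactant at its lowest located minimum, in free energy (low modes after Grimme, 1 atm) at ωB97M-V/def2-TZVP//B3LYP-D3(BJ)/def2-SVP in the gas phase.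

One choice remains. The standard state of a free energy is the reference pressure of a gas, or the reference concentration of a dissolved species, at which every species is taken to stand when that free energy is quoted. On the concentration scale you find a barrier of 17.3 kcal/mol above the reactant at its lowest located minimum, in free energy (harmonic, 1 M) at ωB97M-V/def2-TZVP//B3LYP-D3(BJ)/def2-SVP in the gas phase. With the low modes treated as before, the same scale has a barrier of 17.2 kcal/mol above the reactant at its lowest located minimum, in free energy (low modes after Grimme, 1 M) at ωB97M-V/def2-TZVP//B3LYP-D3(BJ)/def2-SVP in the gas phase.

What about the starting point? The minimum at the reactant end of the path is a starting point of its own, and from there you count a barrier of 18.8 kcal/mol above the minimum at the reactant end of the path, in electronic energy at ωB97M-V/def2-TZVP//B3LYP-D3(BJ)/def2-SVP in the gas phase.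

Where does the step lead? The step has a reaction energy of -44.6 kcal/mol between the minima at the two ends of the path, in electronic energy at ωB97M-V/def2-TZVP//B3LYP-D3(BJ)/def2-SVP in the gas phase. The same path has a reaction energy of -43.4 kcal/mol between the minima at the two ends of the path, in electronic energy at B3LYP-D3(BJ)/def2-SVP in the gas phase.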